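The bonds to be made and broken, named by their atom labels, all lie in `C[C:2](C#N)=[N+:5]=[N-:1].N#C[C:8]#[CH:6]>>C[C@:2]1(C#N)[N:5]=[N:1][CH:6]=[C:8]1C#N`. As drawn, from left to right, this step is a 1,3-dipolar cycloaddition of a diazo compound to an alkyne.

Two bonds have to be made, C2-C8 and N1-C6, and the drawing shows none that breaks outright. The diazo partner is `C[C:2](C#N)=[N+:5]=[N-:1]`. Its reacting chain of three atoms runs C2, N5, N1. C2 is a carbon with a methyl group and a cyano group, and it carries no hydrogen. A double bond joins C2 to N5, and a second double bond joins N5 to N1. The formal charges sit on the two nitrogens: plus on N5, minus on N1. The alkyne partner is `[CH:6]#[C:8]C#N`. Its two reacting atoms, C8 and C6, are joined by a triple bond. C8 carries a cyano group and C6 carries one hydrogen.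

The pairing of the atoms is fixed by the labels. C2 bonds to C8, which links the two carbons that bear cyano groups. N1 bonds to C6, the carbon with the hydrogen. C2-N5 drops to a single bond, and C8-C6 drops to a double bond. The methyl group and both cyano groups are drawn unchanged on the two sides of the arrow. At the saddle point the reacting atoms form a ring of five atoms.

The product is a neutral five-membered ring of three carbons and two nitrogens, with the formal charges gone. C2 now bears four different groups, namely the methyl group, the cyano group, N5 and C8, and it is drawn with one defined configuration.

In this class two molecules meet at the saddle point; level, geometries and harmonic frequencies: B3LYP-D3(BJ)/def2-SVP, gas phase; both barriers count from the separated molecules. Zero-point energy is what a molecule's vibrations keep at absolute zero; a barrier takes in its change from starting point to saddle point. 11.8 kcal/mol in electronic energy, 12.5 kcal/mol with zero-point energy: a correction of +0.7 kcal/mol. 227 reactions counted for the class: a median correction of +0.8 kcal/mol, four in five between +0.5 kcal/mol and +1.2 kcal/mol. Adding 0.8 kcal/mol to the electronic barrier of each of these reactions gave the one with zero-point energy to within 0.4 kcal/mol in at least four cases in five: the margin to keep. For this reaction the sum is 12.6 kcal/mol, the computed barrier 12.5 kcal/mol: a gap of 0.1 kcal/mol, inside the margin.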